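On the alkene side of `[CH2:1]=[O+:3][O-:5].Clc1cccc([CH:6]=[CH2:9])c1>>Clc1cccc([C@@H:6]2[O:5][O:3][CH2:1][CH2:9]2)c1`, C6 bears the group that varies and C9 is a bare methylene end. The partner `[CH2:1]=[O+:3][O-:5]` offers C1, a methylene carbon doubly bonded to O3, which carries a positive formal charge and is joined to O5, which carries a negative one. In all five members C1-C9 forms as a new bond and O5-C6 forms as a new bond, while C1-O3 drops to a single bond and C9-C6 drops to a single bond. The product `Clc1cccc([C@H]2CCOO2)c1` holds a five-membered ring with two adjacent oxygen atoms.

The members differ only in what stands on C6. In `[CH2:9]=[CH:6]C(=O)OC(C)(C)C` it is the tert-butoxycarbonyl group, bound through its carbonyl carbon. The other four carry a substituted phenyl ring. In the 3-chlorophenyl and 3-methoxyphenyl members the substituent stands meta to the ring carbon that bears C6, and in the 4-bromophenyl and 4-(methylthio)phenyl members it stands para.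

From the structures one would expect the ester to stand apart. The forecaster expected that the tert-butoxycarbonyl member would have the lowest barrier, since a carbonyl conjugated to the alkene should lower its empty orbital and should stabilize odd-electron or anionic character at C6. Among the phenyl members the ring should stabilize the developing benzylic centre in all cases, and the substituent should tune that. The forecaster reasoned that the 4-(methylthio)phenyl member would come next, since a conjugated, polarizable donor should stabilize positive or radical character at C6. The 4-bromophenyl member should follow, with para bromine acting as a weak net withdrawer with some donation. The forecaster argued that meta methoxy could not donate into the benzylic position and would act mainly as an inductive withdrawer, which should make that member slightly slower. The forecaster expected that the 3-chlorophenyl member would have the highest barrier, since meta chlorine should be the strongest purely inductive withdrawer.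

Energies enter here, and what follows is electronic energy at ωB97M-V/def2-TZVP on geometries from B3LYP-D3(BJ)/def2-SVP in the gas phase wherever nothing else is named, with each barrier counted from the separated molecules. The blind forecast that the barriers would rise in the order the tert-butoxycarbonyl member, the 4-(methylthio)phenyl member, the 4-bromophenyl member, the 3-methoxyphenyl member and the 3-chlorophenyl member holds as far as the calculation tells them apart: in rising order of the barrier in electronic energy above the separated molecules at ωB97M-V/def2-TZVP//B3LYP-D3(BJ)/def2-SVP in the gas phase: the tert-butoxycarbonyl member, -7.2 kcal/mol; the 3-methoxyphenyl member, -5.4 kcal/mol, and the 4-(methylthio)phenyl member, -5.2 kcal/mol, and the 3-chlorophenyl member, -4.9 kcal/mol, and the 4-bromophenyl member, -4.9 kcal/mol, about the same. Across the series the calculation finds a range of 2.3 kcal/mol between the lowest and the highest value of the barrier in electronic energy above the separated molecules at ωB97M-V/def2-TZVP//B3LYP-D3(BJ)/def2-SVP in the gas phase in the series.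

The next quantity to ask about is the energy of the whole reaction. For the ring closure the calculation gives a reaction energy of -70.2 kcal/mol in electronic energy between the separate, relaxed molecules of the two sides at ωB97M-V/def2-TZVP//B3LYP-D3(BJ)/def2-SVP in the gas phase for the 3-chlorophenyl member. Beside it stands a reaction energy of -69.1 kcal/mol in electronic energy between the separate, relaxed molecules of the two sides at ωB97M-V/def2-TZVP//B3LYP-D3(BJ)/def2-SVP in the gas phase for the tert-butoxycarbonyl member. Next comes a reaction energy of -70.1 kcal/mol in electronic energy between the separate, relaxed molecules of the two sides at ωB97M-V/def2-TZVP//B3LYP-D3(BJ)/def2-SVP in the gas phase for the 4-bromophenyl member. Then comes a reaction energy of -70.0 kcal/mol in electronic energy between the separate, relaxed molecules of the two sides at ωB97M-V/def2-TZVP//B3LYP-D3(BJ)/def2-SVP in the gas phase for the 4-(methylthio)phenyl member. Computed alongside these is a reaction energy of -70.7 kcal/mol in electronic energy between the separate, relaxed molecules of the two sides at ωB97M-V/def2-TZVP//B3LYP-D3(BJ)/def2-SVP in the gas phase for the 3-methoxyphenyl member.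

The distances at the saddle points come next. The meta rings give C1-C9 at 2.49 Å and O5-C6 at 2.57 Å at the transition state of the 3-chlorophenyl member and C1-C9 at 2.45 Å and O5-C6 at 2.60 Å at the transition state of the 3-methoxyphenyl member. The para rings give C1-C9 at 2.47 Å and O5-C6 at 2.57 Å at the transition state of the 4-bromophenyl member and C1-C9 at 2.50 Å and O5-C6 at 2.63 Å at the transition state of the 4-(methylthio)phenyl member. Beside them stands C1-C9 at 2.40 Å and O5-C6 at 2.41 Å at the transition state of the tert-butoxycarbonyl member.

By bond order is meant the Wiberg bond order in the IAO basis, at B3LYP-D3(BJ)/def2-SVP. How far have the two new bonds come? In one meta ring, C1-C9 has made 18% of its change in bond order at the transition state of the 3-chlorophenyl member, and O5-C6 has made 12% of its change in bond order. In the other, C1-C9 has made 19% of its change in bond order at the transition state of the 3-methoxyphenyl member, and O5-C6 has made 12% of its change in bond order. Among the para rings, C1-C9 has made 18% of its change in bond order at the transition state of the 4-bromophenyl member, and O5-C6 has made 12% of its change in bond order. The second para ring gives this: C1-C9 has made 17% of its change in bond order at the transition state of the 4-(methylthio)phenyl member, and O5-C6 has made 10% of its change in bond order. For the ester, C1-C9 has made 19% of its change in bond order at the transition state of the tert-butoxycarbonyl member, and O5-C6 has made 14% of its change in bond order. Read by these bond orders, the transition state is early in all five members.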